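`COCc1cccc[n:7]1.C1CC1[CH2:4][Cl:2]`

Trust nothing that is not drawn. N7 is the nitrogen of a pyridine ring, and the ring carbon right beside it carries a methoxymethyl group. C4 is a methylene carbon with Cl2 on one side and a cyclopropyl ring on the other. The reaction as drawn is `COCc1cccc[n:7]1.C1CC1[CH2:4][Cl:2]>>COCc1cccc[n+:7]1[CH2:4]C1CC1.[Cl-:2]`. The step drawn here, read from left to right, is a Menshutkin-type alkylation of an azine at nitrogen by an alkyl halide. N7-C4 forms and C4-Cl2 breaks. The left side shows two neutral molecules, and the right side shows a positive charge on N7 beside a free chloride.

What could one foresee from these structures alone? The forecaster reasoned that both bond changes would pass through a single transition state on a smooth path. It expected the carbon-chlorine bond to change ahead of the nitrogen-carbon bond. The forecaster reasoned that chloride would need solvent stabilisation that came only as charge accumulated. The transition state should therefore be late, on the product side of midway. For the height of the barrier, the forecaster judged the nitrogen a moderate nucleophile and chloride a moderate leaving group. It thought the methoxymethyl group should raise the barrier somewhat. The cyclopropyl ring should help slightly. The forecaster concluded with a single figure for the barrier from these points.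

Those are claims, and each needs testing against the calculation. Unless something else is named, an energy here is an electronic energy at B3LYP-D3(BJ)/ma-def2-SVP (with p functions on hydrogen) in a conductor-like polarizable continuum model of acetonitrile, and a barrier is counted from the complex of the two partners; the geometries were optimised in that medium too. The charges are IAO charges and the bond orders are of Wiberg's kind, in the IAO basis.

How far is N7 from C4 at the opening of the stretch, and what is left of C4-Cl2? 4% into the stretch of the path in which the bonds change, the electronic energy at B3LYP-D3(BJ)/ma-def2-SVP (with p functions on hydrogen) in a conductor-like polarizable continuum model of acetonitrile stands at 8.0 kcal/mol above the complex of the two partners; N7-C4 is 2.74 Å long (bond order 0.03), C4-Cl2 is 1.98 Å long (0.83).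

Where on the stretch does the transition state lie? The transition state comes at 42% of the stretch of the path in which the bonds change. At the transition state, N7-C4 is less advanced than C4-Cl2. The blind forecast that the transition state would be late does not hold: judged by how far the bond changes have come at the transition state, 42% on average (under 40% early, over 60% late), the transition state is central; the per cent of the stretch says where it lies on the way, which is another measure.

How high does the climb go? One answer is a barrier in electronic energy above the complex of the two partners at ωB97M-V/def2-TZVP//B3LYP-D3(BJ)/ma-def2-SVP (with p functions on hydrogen) in a conductor-like polarizable continuum model of acetonitrile that comes to 24.0 kcal/mol. The second figure is a barrier in electronic energy above the complex of the two partners at B3LYP-D3(BJ)/ma-def2-SVP (with p functions on hydrogen) in a conductor-like polarizable continuum model of acetonitrile that comes to 15.8 kcal/mol. The blind forecast of 24.0 kcal/mol for the barrier in electronic energy above the complex of the two partners at B3LYP-D3(BJ)/ma-def2-SVP (with p functions on hydrogen) in a conductor-like polarizable continuum model of acetonitrile lies 8.2 kcal/mol over the calculated value.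

Which bond moves sooner, C4-Cl2 or N7-C4? C4-Cl2 reaches half of its change at 35% of the stretch of the path in which the bonds change, and N7-C4 reaches half of its change at 63% of that stretch. The blind forecast that C4-Cl2 would change before N7-C4 along the path holds: along the path N7-C4 lags behind C4-Cl2.

As for the shape of the path, the forecast that the path would run in one stage holds: the path has a single stage.

What remains of C4-Cl2 at the close of the stretch, and how firm is N7-C4? 99% into the stretch of the path in which the bonds change, the electronic energy at B3LYP-D3(BJ)/ma-def2-SVP (with p functions on hydrogen) in a conductor-like polarizable continuum model of acetonitrile stands at 6.1 kcal/mol below the complex of the two partners; N7-C4 is 1.64 Å long (bond order 0.84), C4-Cl2 is 3.10 Å long (0.02). The point at 99% of that stretch is not the path's end: its energy stands 12.0 kcal/mol above the minimum at the product end of the path. For the whole step the calculation gives a -18.1 kcal/mol reaction energy in electronic energy between the minima at the two ends of the path at B3LYP-D3(BJ)/ma-def2-SVP (with p functions on hydrogen) in a conductor-like polarizable continuum model of acetonitrile. This step's reaction energy is better taken from ωB97M-V/def2-TZVP, which on the same geometries gives -10.5 kcal/mol.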